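Which bonds have to be made and broken in `C[c:7]1[n:8][n:4](-c2cccc(-c3ncco3)c2)[c:5](=O)[o:3]1>>C[C:7]#[N+:8][N-:4]c1cccc(-c2ncco2)c1.O=[C:5]=[O:3]`, and what barrier does the calculation give for this step?

As drawn, from left to right, this step is a loss of carbon dioxide from a 1,3,4-oxadiazol-2(3H)-one to a nitrile imine.

The bonds to be broken are C7-O3 and N4-C5, and no two atoms that stand apart in the reactant become bonded, so this step joins no new pair of atoms. The reactant `C[c:7]1[n:8][n:4](-c2cccc(-c3ncco3)c2)[c:5](=O)[o:3]1` is one molecule built on a five-membered heterocycle with two nitrogens and one oxygen in the ring. Going round that ring, C7 is bonded to N8, N8 to N4, N4 to C5, C5 to O3, and O3 back to C7. C7 carries a methyl group. N8 and O3 carry no substituent. C5 carries the carbonyl oxygen. N4 carries an aryl group, a phenyl ring with an oxazole ring at the meta position, and that oxazole is attached through its carbon between nitrogen and oxygen. The aryl group stands outside the bonds that change and appears unaltered in the product.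

Breaking C7-O3 and N4-C5 opens the ring at two places and divides it into two fragments. One holds C5, O3 and the carbonyl oxygen: C5-O3 rises to a double bond, and C5 now bears two double bonds to oxygen in carbon dioxide, `O=C=O`. The other holds C7, N8 and N4 in the open chain of `C[C:7]#[N+:8][N-:4]c1cccc(-c2ncco2)c1`: C7-N8, drawn as a double bond in the ring, is now a triple bond, N8 bears a formal positive charge, and N4 bears a formal negative charge beside its aryl group.

On geometries from B3LYP-D3(BJ)/def2-SVP throughout: electronic energies in the gas phase, with barriers from the reactant at its lowest located minimum.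

This step's barrier is 53.5 kcal/mol at B3LYP-D3(BJ)/def2-SVP and 51.0 kcal/mol at B3LYP-D3(BJ)/def2-TZVP: it moves by -2.5 kcal/mol.

Among the 54 steps of its class computed alike the median move is -2.6 kcal/mol; between -3.3 kcal/mol and -2.5 kcal/mol lie eight of ten: this step lies at the upper edge of that span.

A next step of this class computed alike: its barrier at B3LYP-D3(BJ)/def2-SVP plus the class's median, give or take 0.7 kcal/mol, is what to expect at B3LYP-D3(BJ)/def2-TZVP: it held in eight of ten or more of these steps.

For this step the sum is 50.9 kcal/mol and the barrier at B3LYP-D3(BJ)/def2-TZVP 51.0 kcal/mol: 0.1 kcal/mol apart, within the allowance; without the median added the miss is 2.5 kcal/mol; this step is one of the 54 steps counted.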